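Two formate esters, `[CH3:4][C@@H:1]([O:7][CH:9]=[O:6])c1ccccc1F` and `[CH3:4][C@H:1]([O:7][CH:9]=[O:6])C(=O)C(F)(F)F`, differ in one group. In both, C1 bears a hydrogen, the methyl carbon C4 and the formate oxygen O7. Its fourth substituent is a 2-fluorophenyl ring in one member and a trifluoroacetyl group in the other. For the 2-fluorophenyl member the step is drawn as `Fc1ccccc1[C@@H:1]([CH3:4])[O:7][CH:9]=[O:6]>>Fc1ccccc1[CH:1]=[CH2:4].[O:7]=[CH:9][OH:6]`, and the trifluoroacetyl member reacts at the same named atoms. H4-C4 breaks and H4-O6 forms, C1-O7 breaks, C4-C1 rises to a double bond, O7-C9 rises to a double bond and C9-O6 drops to a single bond, and formic acid departs. The reacting atoms form a ring of six atoms at the transition state. The varied group sits on C1, which loses O7, and one atom away from C4, which loses H4.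

The forecaster reasoned that the breaking of C1-O7 would run ahead of the transfer of H4. It reasoned that C1 would take on partial positive charge. The group on C1 would then decide the barrier through how it treats that charge. The forecaster expected the aryl ring to support C1 through its pi system. The trifluoroacetyl group would pull electron density away from C1, and the forecaster judged that conjugation in the forming double bond could not make up for this. The forecaster concluded that the 2-fluorophenyl member would have the lower barrier, and it guessed the size of the gap.

The level is ωB97M-V/def2-TZVP//B3LYP-D3(BJ)/def2-SVP in the gas phase and the energies are given in electronic energy, unless something else is named; a barrier is counted from the reactant at its lowest located minimum. The blind forecast that the 2-fluorophenyl member would have the lower barrier holds: the barrier in electronic energy above the reactant at its lowest located minimum at ωB97M-V/def2-TZVP//B3LYP-D3(BJ)/def2-SVP in the gas phase for the trifluoroacetyl member, 53.6 kcal/mol, is higher than that for the 2-fluorophenyl member, 49.6 kcal/mol. In the calculation, the barrier in electronic energy above the reactant at its lowest located minimum at ωB97M-V/def2-TZVP//B3LYP-D3(BJ)/def2-SVP in the gas phase of the trifluoroacetyl member lies 4.0 kcal/mol above that of the 2-fluorophenyl member. The blind forecast of 7.0 kcal/mol for the gap by which the 2-fluorophenyl member would lie below the other, both barriers taken in electronic energy above the reactant at its lowest located minimum at ωB97M-V/def2-TZVP//B3LYP-D3(BJ)/def2-SVP in the gas phase, came out 3.0 kcal/mol too large.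

The bond orders are of Wiberg's kind, in the IAO basis and the charges are IAO charges, at B3LYP-D3(BJ)/def2-SVP. The group stands on C1, and the bond to ask about next is C1-O7. For this bond, C1-O7 at the transition state of the trifluoroacetyl member, 2.03 Å, is shorter than that bond at the transition state of the 2-fluorophenyl member, 2.19 Å. Then comes the hydrogen in transit. At C4, H4-C4 at the transition state of the trifluoroacetyl member, 1.30 Å, is longer than that bond at the transition state of the 2-fluorophenyl member, 1.26 Å. At O6, H4-O6 at the transition state of the trifluoroacetyl member, 1.34 Å, is shorter than that bond at the transition state of the 2-fluorophenyl member, 1.40 Å. Within each member the bonds can be set against one another. At the transition state of the 2-fluorophenyl member, H4-O6 is less advanced than C1-O7, and at the transition state of the 2-fluorophenyl member, H4-C4 is less advanced than C1-O7. At the transition state of the trifluoroacetyl member, H4-C4 and H4-O6 are about equally far along. On the position along the path, the transition state is central in both members. For the step as a whole, the reaction energy in electronic energy between the separate, relaxed molecules of the two sides at ωB97M-V/def2-TZVP//B3LYP-D3(BJ)/def2-SVP in the gas phase for the trifluoroacetyl member, 15.4 kcal/mol, is lower than that for the 2-fluorophenyl member, 18.3 kcal/mol.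

The charges on the reacting atoms come next. The two members are about the same in the charge on H4 and the charge on C4, all at the transition state. The charge on C1 at the transition state of the trifluoroacetyl member, 0.04 e, is more negative than that at the transition state of the 2-fluorophenyl member, 0.10 e. On the formate side, the charge on O6 at the transition state of the 2-fluorophenyl member, -0.49 e, is more negative than that at the transition state of the trifluoroacetyl member, -0.44 e. The charge on O7 at the transition state of the trifluoroacetyl member, -0.46 e, is more positive than that at the transition state of the 2-fluorophenyl member, -0.50 e. How does the charge on O7 stand beside the barrier in this pair?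

In this pair the lower barrier in electronic energy above the reactant at its lowest located minimum at ωB97M-V/def2-TZVP//B3LYP-D3(BJ)/def2-SVP in the gas phase goes with the more negative charge on O7 at the transition state.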